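`COC(=O)[C:3]1=[CH:5][C@@H:4]2[C@@H](C=O)[C@H](C)[C@H:2]1[O:1][C:6]2=O`

Take the bonds that have to be made and broken, and find them by their labels, C4-C6 and C2-O1, in the reaction as drawn: `COC(=O)[C:3]1=[CH:5][C@@H:4]2[C@@H](C=O)[C@H](C)[C@H:2]1[O:1][C:6]2=O>>COC(=O)[C:3]1=[CH:2][C@@H](C)[C@H](C=O)[CH:4]=[CH:5]1.O=[C:6]=[O:1]`. As drawn, from left to right, this step is a retro-Diels-Alder loss of carbon dioxide from the bicyclic adduct of a 2-pyrone and an alkene.

What is the reactant? Read the left side slowly with me. You have a six-membered carbon ring, and a bridge of one oxygen and one carbonyl carbon spans it. Now walk round the labels. C3 has a double bond to C5, and C5 is joined to C4. C4 is joined to C6, the carbonyl carbon of the bridge. C6 is joined to O1, and O1 is joined to C2. C2 is joined to C3. Two unlabelled ring carbons link C4 and C2 along the other side of the ring.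

What has to happen? C4-C6 breaks, and C2-O1 breaks. Count the new bonds between atoms that start apart: you find none. The bridge leaves as carbon dioxide, the right-hand product, which holds C6, O1 and the carbonyl oxygen of C6. O1-C6 rises to a double bond on the way.

And what stays behind? Look at the ring that remains. C4-C5 rises to a double bond, C3-C2 rises to a double bond, and C5-C3 drops to a single bond. The left-hand product is still a six-membered carbon ring, now with two double bonds in it.

What does this step carry at its reacting atoms? C3 bears a methyl ester group, in the reactant and in the product alike, and it has no hydrogen. C2, C4 and C5 each bear one hydrogen. Next to C4 stands the ring carbon that bears an aldehyde group. Next to C2 stands the ring carbon that bears a methyl group. These two substituted carbons are bonded to each other, and they are the two unlabelled ring carbons you met on the walk round. C2 thus has the methyl-bearing carbon on one side and the ester-bearing C3 on the other.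

Energies are electronic, at B3LYP-D3(BJ)/def2-SVP in the gas phase, counted from the minimum at the reactant end of the path; how far a bond has come means the share made of its change in Wiberg bond order between the path's two ends. 31.5 kcal/mol up to the saddle point, -8.5 kcal/mol from end to end of the path. The saddle point in numbers: C4-C6 1.83 Å (bond order 0.55) and C2-O1 2.14 Å (bond order 0.28). On the mean the two breaking bonds have come 55% of their way at the saddle point; the 246 steps of its class computed alike show a median of 54%, eight of ten between 53% and 55%: this step lies at the upper edge of that span, within a point of its end. Up to a reaction energy of -9.5 kcal/mol, their median, these steps make up the more downhill half, with saddle points at a median of 54%; the other half at 54%: within a point of each other: in this class the two halves do not part; this step is of the less downhill half. Its class beside two others computed alike, in the order of their median reaction energies; each gives that median and the median of how far the bonds have come at the saddle points: 44 steps of the kind an uncatalysed four-centre hydrosilylation of a carbonyl group: -36.5 kcal/mol, 42%; this step's own class, 246 steps: -9.5 kcal/mol, 54%; 79 steps of the kind a 1,3-dipolar cycloaddition of nitrous oxide to an alkene: +0.9 kcal/mol, 42%. Of every 100 steps of this step's class 0 have the bond in C4-C6's place further along at the saddle point, 100 the one in C2-O1's place, and in 0 the two are level or no call can be made; in this step C2-O1 is the further along. Within one point of the median of this step's class: there lie eight of ten or more of its steps, and so much a next step of the class has to allow for. At the more reliable ωB97M-V/def2-TZVP the median reaction energy for the 1,3-dipolar cycloaddition of nitrous oxide to an alkene would be about -5 kcal/mol in place of +0.9 kcal/mol, so over half of the steps counted for it are downhill, not uphill.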